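Let us put the step on the board: `C1CC1[C@@H:2]([CH:1]=[CH2:6])[S:9][C:7]#[N:4]>>C1CC1/[CH:2]=[CH:1]/[CH2:6][N:4]=[C:7]=[S:9]`. As drawn, from left to right, this step is a [3,3]-sigmatropic rearrangement of an allylic cyanate or thiocyanate to an isocyanate or isothiocyanate. The forecaster thought that no outside reagent would take part and that everything would turn on one cyclic array of atoms.

Let us read what is drawn before we go on. On the left, C2 is bonded to the cyclopropyl ring, to the sulfur S9 and to C1. S9 is joined to C7, and C7 is joined to N4 by a triple bond, so the thiocyanate group hangs from C2 through its sulfur. C1 and C6 share a double bond, and C6 is a methylene end. On the right, N4 is bonded to C6, and a trans double bond links C1 and C2. S9-C2 breaks and N4-C6 forms. C1-C6 drops to a single bond, N4-C7 drops to a double bond, C2-C1 rises to a double bond, and C7-S9 rises to a double bond. At the transition state, C2, C1, C6, N4, C7 and S9 form a ring of six atoms.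

The forecaster reasoned that the barrier would depend on how well this ring of atoms would keep its bonding while S9-C2 lengthens. The forecaster argued that the cyclopropyl ring would stabilize positive or radical character developing at C2. It reasoned that S9-C2 could therefore run ahead a little and that the barrier would be eased. The forecaster expected the product to gain from conjugation of the new double bond with the cyclopropyl ring, from the trans arrangement and from the isothiocyanate linkage. It judged the step clearly exothermic, and it thought that this would pull the transition state toward the reactant side. From all this the forecaster guessed one figure for the barrier and one for each of the two changing lengths. It expected N4-C6 to be well along and still long. It reasoned that S9-C2 would begin as a long carbon-sulfur single bond and would stretch readily with the cyclopropyl ring beside it. The forecaster concluded that the pull toward the reactant side and the loose sulfur side would balance in a central transition state.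

Now we turn to the calculation, and we begin by fixing our terms: the level is ωB97M-V/def2-TZVP//B3LYP-D3(BJ)/def2-SVP in the gas phase, the energies are given in electronic energy and a barrier is counted from the reactant at its lowest located minimum, unless something else is named. The climb comes out as a barrier of 23.5 kcal/mol at ωB97M-V/def2-TZVP//B3LYP-D3(BJ)/def2-SVP in the gas phase, in electronic energy, above the reactant at its lowest located minimum. The blind forecast of 24.0 kcal/mol for the barrier in electronic energy above the reactant at its lowest located minimum at ωB97M-V/def2-TZVP//B3LYP-D3(BJ)/def2-SVP in the gas phase proved 0.5 kcal/mol too high, which counts as a hit. The whole step comes with a -4.9 kcal/mol reaction energy at ωB97M-V/def2-TZVP//B3LYP-D3(BJ)/def2-SVP in the gas phase, in electronic energy, between the reactant and the product, each at its lowest located minimum.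

Next we go to the geometry. The bond being broken runs from S9-C2 measuring 1.90 Å at the reactant end of the path to S9-C2 measuring 2.68 Å at the transition state. The forecast of 2.50 Å for S9-C2 proved 0.18 Å too short. The forming bond comes to N4-C6 measuring 1.43 Å at the product end of the path from N4-C6 measuring 2.22 Å at the transition state. The forecast of 2.10 Å for N4-C6 proved 0.12 Å too short, which counts as a hit.

Lengths are one measure, and bond orders are another, so we write down what ours are: the bond orders are of Wiberg's kind, in the IAO basis and the charges are IAO charges, at B3LYP-D3(BJ)/def2-SVP. The two bonds on the board stand with N4-C6 with a bond order of 0.26 at the transition state and S9-C2 with a bond order of 0.27. Around the ring we find C7-S9 with a bond order of 1.50, C2-C1 with a bond order of 1.45 and C1-C6 with a bond order of 1.49, and the cyano end has N4-C7 with a bond order of 2.43. The charges deserve a line on the board as well. At the sulfur they go from 0.20 e on S9 at the reactant end of the path to -0.06 e on S9 at the transition state. At the methylene end they go from -0.27 e on C6 at the reactant end of the path to -0.14 e on C6 at the transition state.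

How far has each bond come? N4-C6 has covered 26% of the way to its product bond order, while S9-C2 has covered 69% of the way to its product bond order. Along the path S9-C2 changes before N4-C6, and the path has a single stage. On average the two forming and breaking bonds stand at 48% of their change in bond order at the transition state, with a synchronicity of 0.54 at the transition state. As for the look of the saddle region, the blind forecast that the transition state would be central holds: the transition state is central.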